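`CCO/[CH:5]=[CH:7]\[CH2:4][O:9][C:2]#[N:1]>>CCO[C@@H:5]([CH:7]=[CH2:4])[N:1]=[C:2]=[O:9]`

`CC(C)O/[CH:5]=[CH:7]\[CH2:4][O:9][C:2]#[N:1]>>CC(C)O[C@@H:5]([CH:7]=[CH2:4])[N:1]=[C:2]=[O:9]`

One class holds both reactions shown: taken from left to right as drawn, either one is a [3,3]-sigmatropic rearrangement of an allylic cyanate or thiocyanate to an isocyanate or isothiocyanate.

The single change between the two structures is one group: ethoxy in the ethoxy member, isopropoxy in the isopropoxy member. On the left-hand side of each reaction stands an allylic cyanate. C5 and C7 are joined by a double bond, C7 carries the methylene carbon C4, and C4 is bonded to O9, which carries the cyano group made up of C2 and N1. On the right-hand side stands an allylic isocyanate. Here C5 carries N1, and N1, C2 and O9 form a chain joined by two double bonds, while C7 and C4 make up a terminal vinyl group. C5, bonded to four different groups, is a stereocentre on this side. The right-hand side has the new bond N1-C5, which the left-hand side lacks, and the bond O9-C4 is lost. C7-C5 drops to a single bond, and C4-C7 rises to a double bond. N1-C2 drops from a triple to a double bond, and C2-O9 rises to a double bond. On both sides the varied group is bonded through its oxygen atom to C5, which is one of the atoms whose bonds change.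

Only the medium changes; the reaction energies stay electronic and at B3LYP-D3(BJ)/def2-SVP; a reaction energy is, for both members, the difference between the reactant and the product, each at its lowest located minimum, left-hand side subtracted from right-hand side; the structures of reactants and products were optimised once, in the gas phase, and both media use them; reaction energies are ranked with their signs, the more negative being the lower, and not ranked at 1.0 kcal/mol or less apart. For the reaction energy in the gas phase the calculation returns -25.6 kcal/mol for the ethoxy member and -25.0 kcal/mol for the isopropoxy member; the two differ by 0.6 kcal/mol: too close to call. In a conductor-like polarizable continuum model of acetonitrile, -23.1 kcal/mol is computed as the reaction energy of the ethoxy member, -21.7 kcal/mol as that of the isopropoxy member; the ethoxy member's reaction energy is the lower of the two, by 1.4 kcal/mol. The difference, the isopropoxy member's reaction energy less the ethoxy member's, is what a formal exchange would cost or give: the isopropoxy member's reaction forwards together with the ethoxy member's backwards. Between the gas phase and the conductor-like model of acetonitrile the shifts in reaction energy are +2.5 kcal/mol for the ethoxy member, +3.3 kcal/mol for the isopropoxy member; the difference reads +0.6 kcal/mol in the gas phase and +1.4 kcal/mol in the conductor-like model of acetonitrile and so changes by 0.8 kcal/mol. For 205 pairs from 147 reactions of the class, this change of medium shifts a reaction energy by 2.8 kcal/mol and the difference within a pair by 0.5 kcal/mol, median sizes; in eight pairs out of ten the difference changes by at most 1.0 kcal/mol; a lower member can be named in the gas phase in 151 pairs: in the conductor-like model of acetonitrile the same member is lower in 136, the other in none, and the call is too close in 15; this pair was itself counted. Looking ahead to the next pair of this class, take the difference as it stands in the gas phase and use that value in the conductor-like model of acetonitrile: eight pairs out of ten stay within 1.0 kcal/mol; of the 151 ranked pairs the ranking survives in 136; for a single reaction energy the median shift is 2.8 kcal/mol, two times the difference's 0.5 kcal/mol or more; the counts compare one setting with the other and give no verdict on the continuum model. Carried over unchanged, this pair's difference would be off by 0.8 kcal/mol, within the 1.0 kcal/mol allowed; the call is too close in the gas phase; in the conductor-like model of acetonitrile the lower reaction energy belongs to the ethoxy member.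

How often such an estimate holds was counted on some computed cases of the class; for further cases it may hold less often.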